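Let us put the two structures side by side on the board, `C[C:8](C)(N/[CH:2]=[CH:1]\N)[CH:6]=O` on the left and `C[C:8]1(C)N[C@@H:2]1[C@H:1](N)[CH:6]=O` on the right, and begin where the forecaster began. The forecaster pictured a formyl group that shifts across an enamine frame while a small ring closes beside it. To the forecaster, C1 would be the electron-rich terminus that attacks the formyl carbon C6. It reasoned that C8 would turn electron-poor as its bond to C6 loosens, and that C2 would then capture it.

What can we read off the drawings ourselves? In the reactant C8 carries two methyl groups, the formyl carbon C6 and a nitrogen, and that nitrogen is bonded to C2. In the product C8-C6 is lost. The new bond C6-C1 puts the formyl group on the carbon that bears the amino group. The bond C8-C2 closes a ring of three atoms, namely C8, the nitrogen and C2. The double bond C2-C1 drops to a single bond. The four reacting carbons make a ring of four atoms at the saddle point.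

Now the forecaster's reasoning toward numbers. The forecaster thought the two methyl groups should steady positive character at C8 as the old bond stretches. It reasoned that the amino group on C1 should ease the attack on C6, but it credited the wrong nitrogen: that group donates toward C2, and it is the nitrogen on C2 that makes C1 nucleophilic. Against that, the forecaster expected a price for building the three-membered ring and for giving up a complete carbon-carbon single bond within a tight geometry, and it concluded that the barrier should be high. On geometry, the forecaster expected the breaking bond to be clearly stretched and the ring-closing contact to be still long, since it thought the closure would come somewhat after the loosening. With making and breaking each thought to be about equally advanced, the forecaster expected a central transition state.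

We turn to the geometry of the saddle point, where the calculation gives 1.91 Å for C8-C2 and 1.76 Å for C6-C1 and 2.00 Å for C8-C6 at the transition state. For the electronic side we need a convention: the bond orders are of Wiberg's kind, in the IAO basis and the charges are IAO charges, at B3LYP-D3(BJ)/def2-SVP on the data set's geometries. On how much each bond has changed: C6-C1 has made 66% of its change in bond order at the transition state, and C8-C2 has made 31% of its change in bond order. For the bond that is given up, C8-C6 has made 46% of its change in bond order. As an average, the three forming and breaking bonds have made 47% of their change in bond order on average. The former double bond shows a C2-C1 bond order of 1.13. For the charges on two of the reacting carbons, the calculation gives a charge of 0.06 e on C8 and a charge of -0.09 e on C1.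

Next we ask how high all this sits, and for that we fix the terms: the level is B3LYP-D3/TZVP in the gas phase and the energies are given in electronic energy, unless something else is named; a barrier is counted from the reactant as the data set optimised it on its own. The RGD1 data set gives the energies, at B3LYP-D3/TZVP; ours, on the set's geometries, are the bond orders and charges, at B3LYP-D3(BJ)/def2-SVP; the set assigned the saddle point to this reaction with a trained classifier, and it reports no path followed from it at a DFT level. The calculation gives a barrier in electronic energy at B3LYP-D3/TZVP in the gas phase (above the reactant as the data set optimised it on its own) that comes to 74.7 kcal/mol. Between the two sides it gives a reaction energy of 15.0 kcal/mol in electronic energy at B3LYP-D3/TZVP in the gas phase (between the molecules of the two sides, each as the data set optimised it on its own). For the way back it gives a reverse barrier of 59.8 kcal/mol in electronic energy at B3LYP-D3/TZVP in the gas phase (above the product as the data set optimised it on its own).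

Now we go through the items one by one. On the ring-closing contact: the blind forecast of 2.20 Å for C8-C2 at the transition state came out 0.29 Å too long. On the bond that is given up: the forecast of 2.10 Å for C8-C6 came out 0.10 Å too long, which counts as a hit. On the position of the saddle point: the blind forecast that the transition state would be central holds: the transition state is central. On the height: the blind forecast of 40.0 kcal/mol for the barrier in electronic energy at B3LYP-D3/TZVP in the gas phase (above the reactant as the data set optimised it on its own) came out 34.7 kcal/mol too low.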